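The forecaster's first thought on seeing the structures was of a bridged cage that should gain a great deal by coming apart. The step is drawn as `CC(=O)OC[C@@H]1[C@@H](C)[C@@:5]2(C)[N:6]=[N:4][C@@H:3]1[N:8]=[N:7]2>>CC(=O)OC[C@@H]1[C@@H](C)[C:5](C)=[N:6][N:4]=[CH:3]1.[N:8]#[N:7]`. The step drawn here, read from left to right, is a retro-Diels-Alder loss of dinitrogen from the bicyclic adduct of an azine and an alkene.

Read from the left, the reactant is a bicyclic molecule with two bridgehead carbons, C3 and C5. Each bridgehead is bonded to one end of the N7-N8 bridge and to one end of the N4-N6 bridge, and a saturated two-carbon bridge closes the cage. C5 carries a methyl group and C3 carries hydrogen. The two-carbon bridge carries a second methyl group and the acetoxymethyl group. C5 thus has four neighbours other than hydrogen: the methyl carbon, N6, N7 and a carbon of the saturated bridge. C3 has three such neighbours and one hydrogen. The drawing breaks C5-N7 and N8-C3, and N7 and N8 leave as dinitrogen. What stays behind is a six-membered ring. In it C5-N6 and C3-N4 rise to double bonds and N4-N6 drops to a single bond, while in the departing dinitrogen N7-N8 rises to a triple bond.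

The forecaster reasoned that the release of dinitrogen and the new conjugated pair of double bonds should make the step strongly exothermic. It reasoned that so exothermic a step should pass through an early transition state. Both breaking bonds should then be stretched only modestly. The forecaster argued that the two bonds need not lengthen by the same amount. The forecaster expected the extra alkyl group on C5 to stabilise developing electron deficiency or radical character there. C5-N7 should therefore be the longer bond at the transition state, and N8-C3 should lag somewhat behind. The forecaster concluded that weak carbon-nitrogen bonds next to an azo unit and the gain of dinitrogen should keep the barrier low.

The account now turns to the calculation, and to the energies of the step. What follows is electronic energy at ωB97M-V/def2-TZVP on geometries from B3LYP-D3(BJ)/def2-SVP in the gas phase wherever nothing else is named, with each barrier counted from the reactant at its lowest located minimum. Across the whole step the calculation gives a reaction energy of -34.8 kcal/mol in electronic energy between the separate, relaxed molecules of the two sides at ωB97M-V/def2-TZVP//B3LYP-D3(BJ)/def2-SVP in the gas phase. The climb to the saddle point comes out as a barrier of 14.5 kcal/mol in electronic energy above the reactant at its lowest located minimum at ωB97M-V/def2-TZVP//B3LYP-D3(BJ)/def2-SVP in the gas phase. The blind forecast of 16.0 kcal/mol for the barrier in electronic energy above the reactant at its lowest located minimum at ωB97M-V/def2-TZVP//B3LYP-D3(BJ)/def2-SVP in the gas phase lies 1.5 kcal/mol over the calculated value and counts as a hit.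

The geometry of the saddle point comes next. The two breaking bonds begin at C5-N7 at 1.48 Å at the reactant end of the path and N8-C3 at 1.47 Å. The optimised saddle point has C5-N7 at 1.83 Å at the transition state. The forecast of 2.15 Å for C5-N7 is 0.32 Å longer than the calculated value. The same structure has N8-C3 at 1.81 Å. The forecast of 2.00 Å for N8-C3 is 0.19 Å longer than the calculated value.

Lengths are one measure of the stretched bonds, and bond orders are a second. The bond orders are of Wiberg's kind, in the IAO basis and the charges are IAO charges, at B3LYP-D3(BJ)/def2-SVP. The bond order of C5-N7 at the transition state, 0.54, and that of N8-C3, 0.57, are about the same. The nitrogen bridge that departs has a bond order of 2.35 for N7-N8 at the transition state. In the ring that stays, the computed structure shows a bond order of 1.26 for C5-N6, a bond order of 1.28 for C3-N4 and a bond order of 1.54 for N4-N6. The charges on the departing nitrogens run from N7 with a charge of -0.11 e at the reactant end of the path to N7 with a charge of -0.05 e at the transition state. The other end of the bridge runs from N8 with a charge of -0.12 e at the reactant end of the path to N8 with a charge of -0.05 e at the transition state.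

One question is left: how the two breaking bonds travel along the path. Along the path the bonds change in one stage, and along the path C5-N7 and N8-C3 change together. C5-N7 and N8-C3 are about equally far along at the transition state. In numbers, C5-N7 stands at 44% of its change in bond order at the transition state, and N8-C3 stands at 42% of its change in bond order. The two breaking bonds have made 43% of their change in bond order on average, with a synchronicity of 0.98 at the transition state. As to where the saddle point lies on the path, the blind forecast that the transition state would be early does not hold: the saddle point is central.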